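In `Cc1ccc[n:5]c1.C1CC1[C:2](=[O:4])[O:8][OH:3]>>Cc1ccc[n+:5]([O-:3])c1.C1CC1[C:2]([OH:4])=[O:8]`, the bonds N5-O3 and H3-O4 form and the bonds O3-H3 and O3-O8 break. The step drawn here, read from left to right, is an oxidation of a pyridine at nitrogen to its N-oxide by a peracid. The pyridine, `Cc1ccc[n:5]c1`, is a six-membered ring of five carbons and N5. N5 bears no hydrogen and no substituent, and one ring carbon stands between N5 and the ring carbon that carries the methyl group. The peracid, `C1CC1[C:2](=[O:4])[O:8][OH:3]`, carries at C2 a three-membered carbon ring, a double bond to O4 and a single bond to O8. O8 is singly bonded to O3, and O3 carries H3. Neither reactant bears a formal charge as drawn. O3 is the atom that passes to the pyridine: it parts from O8 and from H3, and N5 becomes its one partner. As drawn, H3 passes from O3 to O4, within the peracid. C2-O4 drops to a single bond, and O8-C2 rises to a double bond. New in the product `Cc1ccc[n+:5]([O-:3])c1` is the bond from N5 to O3, with a formal positive charge on N5 and a formal negative charge on O3. The other product, the carboxylic acid `[O:8]=[C:2]([OH:4])C1CC1`, has the former H3 on O4 and O8 as its carbonyl oxygen. Both barriers start from the separated molecules; B3LYP-D3(BJ)/def2-SVP is the level of geometries, harmonic frequencies and energies alike; the gases are ideal, 1 atm each, 298.15 K; in this class two molecules meet at the saddle point. Zero-point energy, thermal enthalpy and entropy all change on the way up; the first two changes, and minus the temperature times the third, make the electronic barrier a free energy of activation. +10.3 kcal/mol: that is the correction of this step, whose barrier is 11.5 kcal/mol in electronic energy and 21.8 kcal/mol in free energy. Two molecules become one unit at the saddle point, so free motion turns into vibration: the entropy term alone comes to +10.5 kcal/mol. Counted over 58 of the class's steps, the correction has a median of +10.2 kcal/mol; the middle four fifths reach from +9.7 kcal/mol to +12.4 kcal/mol; the step told here lies inside that range. A margin of 2.2 kcal/mol around the electronic barrier plus 10.2 kcal/mol took in at least four in five of these steps: keep it for a further step. This step's own sum, 21.7 kcal/mol, misses the computed 21.8 kcal/mol by 0.1 kcal/mol: inside the margin.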